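I start with the drawing: `C1C(CCN(C1)c1n[nH]c(n1)N)N1C[C@H](CC(C)C)[N:5](C[C@@H]1Cc1ccc(Cl)cc1)CCC[CH2:6][Br:8]>>C1(N2C[C@H](CC(C)C)[N+:5]3(C[C@@H]2Cc2ccc(Cl)cc2)[CH2:6]CCC3)CCN(CC1)c1nc([nH]n1)N.[Br-:8]`. N5 is a ring nitrogen with three carbon neighbours and no hydrogen. One ring neighbour carries the isobutyl group. The other ring neighbour is a methylene. Beyond that methylene stands the carbon with the chlorobenzyl group. The third neighbour of N5 opens a chain of four carbons. C6 is the methylene at the tip of that chain, and it carries Br8. So N5-C6 forms and C6-Br8 breaks. Those are the two bonds I track. The change drawn is a ring closure in which an amine displaces bromide from its own chain. N5 carries a positive formal charge in the product, and Br8 is bromide there. The product also has a new five-membered ring.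

Now the open questions. How stretched is each bond at the transition state? Which bond has changed further there? I need two reference lengths: C6-Br8 measuring 1.96 Å at the path's start, and N5-C6 measuring 1.51 Å at the path's end. Now the saddle point. The calculation has lengths of 2.11 Å for N5-C6 and 2.47 Å for C6-Br8 at the saddle. Bond orders next. GFN2-xTB provided the bond orders, of Wiberg's kind. The same structure carries a bond order of 0.30 for N5-C6 at the saddle and a bond order of 0.58 for C6-Br8.

Now the energy. How high is the step? OrbMol v2 (a neural network potential) supplied both energies and geometries. A word on the numbers: the measure is gas-phase electronic energy, from the starting minimum, where nothing else is named. The step has a barrier of 19.5 kcal/mol. Where does the step finish? The calculation returns a -13.6 kcal/mol reaction energy, between the two end minima, the products lying together as an ion pair. The path started from one initial conformer. The potential was built to copy ωB97M-V with def2-TZVPD.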